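Student: When I quote a barrier for this rearrangement, how far does the number depend on the level at which it is evaluated?

Tutor: Look at the bonds before any energy. In `[H]/N=[C:2](\C=C)[CH:7](C)[N:1]=[O:8]` the carbon C7 carries a methyl group, the nitroso nitrogen N1 and the imine carbon C2. In `[H]/N=[C:2](C=C)/[N+:1]([O-:8])=[CH:7]/C` C2 is attached to N1. So C2-N1 forms and C7-C2 breaks: the imine carbon, with its vinyl group, migrates from C7 to the neighbouring N1. As drawn, C7-N1 rises to a double bond and N1-O8 drops to a single bond, which leaves a positive formal charge on N1 and a negative one on O8. At the saddle point C2, C7 and N1 form a three-membered ring, while N1-O8 lies outside that ring.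

Two questions are open. How high is the barrier of such a shift, and what is the energy of the product side against the reactant side? A convention is needed before the answers: energies are given in electronic energy at B3LYP-D3(BJ)/def2-SVP in the gas phase, unless something else is named, and a barrier is counted from the minimum at the reactant end of the path. The saddle point and the minima on both sides were optimised at that level, and every other level is a single point on those structures.

For the climb, the calculation finds a 40.5 kcal/mol barrier in electronic energy above the minimum at the reactant end of the path at B3LYP-D3(BJ)/def2-SVP in the gas phase. Across the whole step it gives a reaction energy of -8.5 kcal/mol in electronic energy between the minima at the two ends of the path at B3LYP-D3(BJ)/def2-SVP in the gas phase.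

Next comes the same method with the dispersion term left out, where the computed values are a 39.7 kcal/mol barrier in electronic energy above the minimum at the reactant end of the path at B3LYP/def2-SVP//B3LYP-D3(BJ)/def2-SVP in the gas phase and a reaction energy of -9.4 kcal/mol in electronic energy between the minima at the two ends of the path at B3LYP/def2-SVP//B3LYP-D3(BJ)/def2-SVP in the gas phase. As for the shift, in electronic energy in the gas phase, the change from B3LYP-D3(BJ)/def2-SVP to B3LYP/def2-SVP//B3LYP-D3(BJ)/def2-SVP moves the barrier, counted from the minimum at the reactant end of the path, by 0.8 kcal/mol, which counts as about the same.

The third level on these structures yields a 42.3 kcal/mol barrier in electronic energy above the minimum at the reactant end of the path at M06-2X/def2-TZVP//B3LYP-D3(BJ)/def2-SVP in the gas phase, along with a reaction energy of -5.5 kcal/mol in electronic energy between the minima at the two ends of the path at M06-2X/def2-TZVP//B3LYP-D3(BJ)/def2-SVP in the gas phase. Set against the geometry's own level, in electronic energy in the gas phase, the change from B3LYP-D3(BJ)/def2-SVP to M06-2X/def2-TZVP//B3LYP-D3(BJ)/def2-SVP raises the barrier, counted from the minimum at the reactant end of the path, by 1.9 kcal/mol.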